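The bonds to be made and broken can be read from the reaction as drawn, `N#Cc1ccc(/[CH:8]=[CH:5]/[CH2:4][B:6]2OCCO2)cc1>>N#Cc1ccc([C@@H:8]([CH:5]=[CH2:4])[B:6]2OCCO2)cc1`: B6-C8 forms and B6-C4 breaks. As drawn, from left to right, this step is a 1,3-borotropic shift of an allylboron compound.

The reactant, `N#Cc1ccc(/[CH:8]=[CH:5]/[CH2:4][B:6]2OCCO2)cc1`, has a chain of three carbons with boron at one end and a benzene ring at the other. C4 is a methylene carbon, bonded to B6 and to C5. C5 carries one hydrogen and is joined by a double bond to C8, which carries one hydrogen and the benzene ring. The C5-C8 double bond is drawn as a trans alkene. The benzene ring bears a cyano group at the position opposite C8, and the cyano group is the same on both sides of the arrow. B6 sits in a five-membered ring with two oxygens and two methylene carbons, and its two boron-oxygen bonds are also the same on both sides. In the reactant, B6 has three bonds: two to the ring oxygens and one to C4.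

The boron exchanges one carbon partner for the other, at opposite ends of the chain. C4-C5 rises to a double bond and C5-C8 drops to a single bond. In the product, `[CH2:4]=[CH:5][C@@H:8]([B:6]1OCCO1)c1ccc(C#N)cc1`, C8 bears B6, the benzene ring, C5 and one hydrogen, and it is drawn as a stereocentre with one definite configuration. C4 is now the methylene end of a terminal alkene.

On geometries from B3LYP-D3(BJ)/def2-SVP throughout: electronic energies in the gas phase, with barriers from the reactant at its lowest located minimum. The barrier of this step: 44.3 kcal/mol at B3LYP/def2-SVP; 41.8 kcal/mol at B3LYP-D3(BJ)/def2-SVP; the move, -2.5 kcal/mol. The class's own record, 49 steps computed alike: a median move of -2.5 kcal/mol, eight of ten from -3.0 kcal/mol to -1.6 kcal/mol: this step lies inside that span. A next step of this class computed alike: its barrier at B3LYP/def2-SVP plus the class's median, give or take 0.9 kcal/mol, is what to expect at B3LYP-D3(BJ)/def2-SVP: it held in eight of ten or more of these steps. For this step too the sum came within the allowance: 41.8 kcal/mol, 0.0 kcal/mol from its barrier at B3LYP-D3(BJ)/def2-SVP; with nothing added the two barriers lie 2.5 kcal/mol apart; this step is itself among the 49 steps counted.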